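Look at the whole step first: `[Au+:1]<-1(<-[P:2](C2CCCCC2)(C2CCCCC2)c2ccccc2-c2c(OC)cccc2OC)<-[C:3](#[C:4]1C)c1cccc(C#Cc2nnn3CCCc32)c1[NH2:5]>>[Au:1]([C:3]1c2cccc(c2[NH2+:5][C:4]=1C)C#Cc1nnn2CCCc21)<-[P:2](c1c(cccc1)-c1c(cccc1OC)OC)(C1CCCCC1)C1CCCCC1`. Begin at the far end of the starting structure, at the triazole, which is fused to a saturated ring. From the triazole's free carbon, a carbon-carbon triple bond runs out to a benzene ring. The next carbon of that ring carries the amino group, N5. The carbon after that carries a second triple bond, C3-C4, and C4 ends in a methyl group. What holds this second alkyne? Au1 sits side-on across C3 and C4. What else is on the metal? In the starting complex Au1 carries a dimethoxybiphenylyl dicyclohexylphosphine. Its bond to the metal runs through P2. Behind both energies and geometries stands OrbMol v2 (a neural network potential).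

Which atoms move? As drawn, C4-N5 forms while Au1-C4 breaks. What happens here is the closure of a five-membered ring by a neighbouring heteroatom on a gold-bound alkyne. In the end drawing, Au1 holds C3 alone, C3 and C4 sit in a new ring with N5 and the benzene ring, and N5 carries two hydrogens and a positive charge. What does the whole carry? The system is a cation with one charge, treated without a counterion.

Now walk through the shape. How far has N5 come at the transition state? C4-N5 is 2.26 Å in the transition structure and 1.51 Å after the step. Has the metal let go of C4 by then? Au1-C4 stands at 2.72 Å at the saddle, against 2.29 Å before the step and 3.04 Å after the step. And what of C3, the carbon that keeps the gold? Au1-C3 is 2.30 Å before the step, 2.11 Å at the saddle and 2.06 Å after the step. What happens to the triple bond itself? At the saddle point C3-C4 is 1.26 Å; it is 1.22 Å before the step and 1.34 Å after the step. How does the metal swing around C3? The angle Au1-C3-C4 reads 105° at the transition state, against 74° before the step and 126° after the step. And how does the phosphorus sit against that carbon? The angle P2-Au1-C3 is 177° both at the transition state and after the step.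

Turn now to the energies. OrbMol v2 imitates ωB97M-V/def2-TZVPD; a small network taught at this level on similar steps corrected its electronic energies. Zero-point energy is left out of the electronic energies. Barriers are counted from the starting minimum, in gas-phase electronic energy. You climb a 16.8 kcal/mol barrier. One starting conformer lies behind the barrier. And where do you land? The step ends 3.9 kcal/mol below its start, leaving 20.7 kcal/mol for the reverse step.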